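`[CH:2]#[N+:1][NH-:7].C[C:9](c1ncco1)=[O:4]`

Five atoms make up the ring in which the bonds change: C2, N1 and N7 of the smaller molecule, with C9 and O4 of the carbonyl group in the other. The step as drawn is `[CH:2]#[N+:1][NH-:7].C[C:9](c1ncco1)=[O:4]>>C[C@:9]1(c2ncco2)[NH:7][N:1]=[CH:2][O:4]1`. In the smaller molecule, N1 carries the formal positive charge, N7 the formal negative charge, and both C2 and N7 carry one hydrogen. C9 bears a methyl group and the second ring, which takes no part in the change. Two bonds form: C2-O4 forms and N7-C9 forms, so a new ring closes. O4-C9 drops to a single bond, and N1-C2 drops from a triple to a double bond.

The step drawn here, read from left to right, is a 1,3-dipolar cycloaddition of a nitrile imine to a carbonyl group.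

How high is the saddle point of this step, and what does that figure depend on? Here, energies are given in electronic energy at ωB97M-V/def2-TZVP//B3LYP-D3(BJ)/def2-SVP in the gas phase, unless something else is named, and a barrier is counted from the separated molecules. On that footing the calculation finds a barrier of 7.8 kcal/mol in electronic energy above the separated molecules at ωB97M-V/def2-TZVP//B3LYP-D3(BJ)/def2-SVP in the gas phase.

What happens to this figure when the kind of energy changes and the saddle point stays put? With zero-point energy included, the step has a barrier of 9.0 kcal/mol in electronic energy with zero-point energy above the separated molecules at ωB97M-V/def2-TZVP//B3LYP-D3(BJ)/def2-SVP in the gas phase. Enthalpy comes next, with a barrier of 8.4 kcal/mol in enthalpy above the separated molecules at ωB97M-V/def2-TZVP//B3LYP-D3(BJ)/def2-SVP in the gas phase. The step then shows a barrier of 20.9 kcal/mol in free energy (harmonic, 1 atm) above the separated molecules at ωB97M-V/def2-TZVP//B3LYP-D3(BJ)/def2-SVP in the gas phase. The treatment of the low modes gives a barrier of 21.2 kcal/mol in free energy (low modes after Grimme, 1 atm) above the separated molecules at ωB97M-V/def2-TZVP//B3LYP-D3(BJ)/def2-SVP in the gas phase.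

What does the standard state contribute? The standard state of a free energy for dissolved species is the fixed concentration to which every species is referred. On that reference the harmonic treatment gives a barrier of 19.0 kcal/mol in free energy (harmonic, 1 M) above the separated molecules at ωB97M-V/def2-TZVP//B3LYP-D3(BJ)/def2-SVP in the gas phase. The low-mode treatment gives a barrier of 19.3 kcal/mol in free energy (low modes after Grimme, 1 M) above the separated molecules at ωB97M-V/def2-TZVP//B3LYP-D3(BJ)/def2-SVP in the gas phase.

Does the method matter when the geometries stay fixed? With the saddle point and the minima on both sides kept as optimised at B3LYP-D3(BJ)/def2-SVP, the barrier in electronic energy above the separated molecules in the gas phase comes to 5.8 kcal/mol at B3LYP-D3(BJ)/def2-SVP, 7.9 kcal/mol at M06-2X/6-311+G(d,p), 6.9 kcal/mol at M06-2X/6-31G(d), 9.0 kcal/mol at ωB97X-D/6-311+G(d,p) and 7.8 kcal/mol at ωB97M-V/def2-TZVP.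

How far does each method stand from the one that made the geometries? Set against B3LYP-D3(BJ)/def2-SVP, M06-2X/6-31G(d)//B3LYP-D3(BJ)/def2-SVP raises the barrier, counted from the separated molecules, by 1.1 kcal/mol, both in electronic energy in the gas phase. Next, set against B3LYP-D3(BJ)/def2-SVP, M06-2X/6-311+G(d,p)//B3LYP-D3(BJ)/def2-SVP raises the barrier, counted from the separated molecules, by 2.1 kcal/mol, both in electronic energy in the gas phase. Lastly, set against B3LYP-D3(BJ)/def2-SVP, ωB97X-D/6-311+G(d,p)//B3LYP-D3(BJ)/def2-SVP raises the barrier, counted from the separated molecules, by 3.2 kcal/mol, both in electronic energy in the gas phase.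

What does a surrounding continuum do to the saddle point? Two solvents and two models are on hand. Going from the gas phase to the SMD (solvation model based on density) continuum model of toluene at B3LYP-D3(BJ)/def2-SVP, in electronic energy, raises the barrier, counted from the separated molecules, by 1.1 kcal/mol, and going from the gas phase to a conductor-like polarizable continuum model of toluene at B3LYP-D3(BJ)/def2-SVP, in electronic energy, raises the barrier, counted from the separated molecules, by 1.6 kcal/mol. For the other solvent, going from the gas phase to the SMD (solvation model based on density) continuum model of acetonitrile at B3LYP-D3(BJ)/def2-SVP, in electronic energy, raises the barrier, counted from the separated molecules, by 2.2 kcal/mol, and going from the gas phase to a conductor-like polarizable continuum model of acetonitrile at B3LYP-D3(BJ)/def2-SVP, in electronic energy, raises the barrier, counted from the separated molecules, by 2.9 kcal/mol.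

Where does the step lead?

The path has a reaction energy in electronic energy between the minima at the two ends of the path at B3LYP-D3(BJ)/def2-SVP in the gas phase that comes to -38.3 kcal/mol.

The path also has a reaction energy in electronic energy between the minima at the two ends of the path at ωB97M-V/def2-TZVP//B3LYP-D3(BJ)/def2-SVP in the gas phase that comes to -47.7 kcal/mol.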